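Let us put the step on the board: `N(C(=O)c1c2ccccc2n(c1)C(/[CH:2]=[CH:5]/C(=O)O)=O)c1c(OC)cc(cc1)OC.[cH:1]1[cH:7]o[cH:4][cH:9]1>>c1ccc2n(cc(c2c1)C(=O)Nc1c(cc(cc1)OC)OC)C(=O)[C@H:2]1[C@H:5](C(O)=O)[C@H:4]2[CH:9]=[CH:1][C@@H:7]1O2`.

The forecaster thought that furan would be a poor diene, since it would have to give up its aromatic stabilization. That loss should keep the barrier from being very low. This is a Diels-Alder reaction.

We read the drawing together. C2 and C5 are joined by a double bond; C2 carries the acyl group on the indole nitrogen, and C5 carries the carboxylic acid. C7 and C4 are the furan carbons bonded to its oxygen. C2-C7 and C5-C4 are the new bonds, C2-C5 falls to a single bond, and C1-C9 becomes a double bond. In the product the oxygen bridges C7 and C4.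

The forecaster judged that an acceptor on each end would make the alkene fairly electron-poor, and that a trans alkene with two open-chain acceptors would be weaker than a cyclic anhydride. Next the forecaster reasoned that the large, flat substrate could stack on the furan, and that this stabilization of the partners would raise the barrier. The forecaster inferred one value for the barrier from these points.

Then the forecaster argued that the two acceptors would be unequal. The forecaster reasoned that the acyl group on the indole nitrogen would have weak amide donation, because the nitrogen lone pair would be tied up in the ring. That carbonyl should behave almost like a ketone. The forecaster thought that the carboxylic acid carbonyl would be stabilized by its own hydroxyl donation, and that it would be the weaker acceptor. The forecaster concluded that the lowest empty orbital would have its larger coefficient on C5, beta to the acyl group. C5-C4 should be the shorter forming bond at the saddle point, and C2-C7 should be the longer one.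

Now we turn to the calculation. One convention governs our energies: barriers are counted from the complex of the two partners, in gas-phase electronic energy. Both geometries and energies are those of OrbMol v2, which is a neural network potential. The potential was fitted to ωB97M-V/def2-TZVPD. Energies and geometries both include a correction from a small network trained on like steps at the potential's target DFT level.

The step carries a barrier that comes to 21.4 kcal/mol. The blind forecast of 22.0 kcal/mol for the barrier proved 0.6 kcal/mol too high. The overall balance of the step is an energy change of -7.3 kcal/mol between the minima at either end. The barrier is counted from a single conformer and arrangement of the partners, and a lower one may exist.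

Next come the new bonds: the computation finds C2-C7 measuring 1.58 Å at the end of the path and C5-C4 measuring 1.56 Å at the product end.

We need one more convention for the saddle point. Bond orders (Wiberg) and charges are from GFN2-xTB. We then find a bond order of 0.34 for C2-C7 in the transition state and a bond order of 0.40 for C5-C4. The alkene carbons show a bond order of 1.39 for C2-C5. The furan ring shows a bond order of 1.30 for C7-C1, a bond order of 1.57 for C1-C9 and a bond order of 1.28 for C9-C4.

Two distances remain for the board. Up goes C2-C7 measuring 2.17 Å at the saddle point. The forecast of 2.33 Å for C2-C7 lay 0.16 Å too long. The companion distance is C5-C4 measuring 2.05 Å in the transition structure. The forecast of 2.08 Å for C5-C4 was 0.03 Å too long.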